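The question is how the reaction `CO[CH:4]=[C:6]=O.CC(C)(C)OC[CH:2]=[O:7]>>CO[C@@H:4]1[C:6](=O)[O:7][C@H:2]1COC(C)(C)C` runs along its path, where its transition state lies and how high its barrier is.

Two bonds have to be made: C4-C2 and C6-O7. The drawing shows no bond that breaks outright, but two double bonds are affected: C4-C6 drops to a single bond, and C2-O7 drops to a single bond. In the first partner, C4 carries the methoxy group and a hydrogen, and C6 carries the oxygen of the ketene. In the second partner, C2 carries a hydrogen and the tert-butoxymethyl group, and O7 is the carbonyl oxygen. C4 is joined to C2 and C6 to O7, so a ring closes through C4, C6, O7 and C2. The oxygen already on C6 stays there as a carbonyl oxygen. The product `CO[C@@H]1C(=O)O[C@H]1COC(C)(C)C` holds a four-membered ring.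

The step drawn here, read from left to right, is a [2+2] cycloaddition of a ketene with a carbonyl compound to a beta-lactone.

For the numbers that come now, energies are given in electronic energy at B3LYP-D3(BJ)/def2-SVP in the gas phase, unless something else is named, and a barrier is counted from the complex of the two partners, and the bond orders are of Wiberg's kind, in the IAO basis.

The atoms to watch along the path are the two pairs C4 with C2 and C6 with O7. How far apart do they stand near the start of the stretch in which the bonds change, and what is the energy there? At 1% of the stretch of the path in which the bonds change the electronic energy at B3LYP-D3(BJ)/def2-SVP in the gas phase is 10.5 kcal/mol above the complex of the two partners, with C4-C2 at 2.82 Å (bond order 0.03), C6-O7 at 2.31 Å (0.08).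

Where does the transition state lie? The transition state comes at 29% of the stretch of the path in which the bonds change.

What are the distances and bond orders of C4-C2 and C6-O7 at that saddle point? At 29% of the stretch of the path in which the bonds change the electronic energy at B3LYP-D3(BJ)/def2-SVP in the gas phase is 16.3 kcal/mol above the complex of the two partners, with C4-C2 at 2.50 Å (bond order 0.19), C6-O7 at 1.82 Å (0.41).

How high is the barrier? The step has a 16.3 kcal/mol barrier in electronic energy above the complex of the two partners at B3LYP-D3(BJ)/def2-SVP in the gas phase, and beside it stands an 18.8 kcal/mol barrier in electronic energy above the complex of the two partners at ωB97M-V/def2-TZVP//B3LYP-D3(BJ)/def2-SVP in the gas phase.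

Is this transition state early or late, going by the bonds? Judged by how far the bond changes have come at the transition state, 30% on average (under 40% early, over 60% late), the transition state is early; the per cent of the stretch says where it lies on the way, which is another measure.

The path runs in one stage.

What do the pairs C4 with C2 and C6 with O7 look like near the close of the stretch? At 98% of the stretch of the path in which the bonds change the electronic energy at B3LYP-D3(BJ)/def2-SVP in the gas phase is 18.0 kcal/mol below the complex of the two partners, with C4-C2 at 1.65 Å (bond order 0.88), C6-O7 at 1.37 Å (1.00).

At 98% of that stretch the path is not yet at its end: the energy there lies 14.5 kcal/mol above the minimum at the product end of the path. The whole step has a reaction energy in electronic energy between the minima at the two ends of the path at B3LYP-D3(BJ)/def2-SVP in the gas phase that comes to -32.5 kcal/mol.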